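`CC[C:3]#[N+:8][CH2-:4].C[Se][CH:1]=[CH2:5]>>CC[C:3]1=[N:8][CH2:4][C@H:1]([Se]C)[CH2:5]1`

`CC[C:3]#[N+:8][CH2-:4].CNC(=O)[CH:1]=[CH2:5]>>CC[C:3]1=[N:8][CH2:4][C@H:1](C(=O)NC)[CH2:5]1`

The two reactions shown share their class: either one, taken from left to right as drawn, is a 1,3-dipolar cycloaddition of a nitrile ylide to an alkene.

The methylseleno member and the methylcarbamoyl member have the same nitrile ylide on the left-hand side: an ethyl group on C3, then N8, which carries the plus charge, then C4, the methylene end, which carries the minus charge. Beside it stands a terminal alkene, with C1 and C5 joined by the double bond and C5 as its methylene end. The right-hand side of each reaction is one molecule, a five-membered ring with one nitrogen and four carbons. On that side C3-C5 is a new bond and C4-C1 is a new bond, the same two in both members. C1-C5 drops to a single bond. The carbon-nitrogen triple bond of the ylide appears as a double bond in the ring, and the two formal charges are gone. The one group that is changed sits on C1, an atom whose bonds change. In the methylseleno member it is the methylseleno group, attached through selenium; in the methylcarbamoyl member it is the methylcarbamoyl group, attached through its carbonyl carbon. On the left-hand side that group hangs on an alkene carbon. On the right-hand side it hangs on a ring carbon, with C1 bonded to C4 and C5, and C1 is a stereocentre as drawn.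

What is compared throughout is the electronic reaction energy in the gas phase; at neither level is a structure relaxed again: reactants and products stand as optimised at B3LYP-D3(BJ)/def2-SVP; two reaction energies within 1.0 kcal/mol of each other are too close to call; otherwise the more negative one is named as the lower; one definition serves both members: right-hand side less left-hand side, taken between the separate, relaxed molecules of the two sides.

The reaction energies at B3LYP/def2-SVP are -64.3 kcal/mol (the methylseleno member) and -65.4 kcal/mol (the methylcarbamoyl member): a difference of 1.1 kcal/mol, and the methylcarbamoyl member lies lower.

Taken at B3LYP-D3(BJ)/def2-SVP, the reaction energy is -72.5 kcal/mol in the methylseleno member's case and -72.1 kcal/mol in the methylcarbamoyl member's: a difference of 0.4 kcal/mol, too close to call.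

The difference, the methylcarbamoyl member's reaction energy less the methylseleno member's, is itself a reaction energy: that of a formal exchange, the methylcarbamoyl member's reaction run forwards and the methylseleno member's run backwards.

The methylseleno member's reaction energy shifts by -8.2 kcal/mol between B3LYP/def2-SVP and B3LYP-D3(BJ)/def2-SVP; the methylcarbamoyl member's shifts by -6.7 kcal/mol; with its sign, the difference is -1.1 kcal/mol before and +0.4 kcal/mol after the change, 1.5 kcal/mol apart.

From 315 reactions of this class 328 pairs were formed and counted: one reaction energy shifts by 7.4 kcal/mol and a pair's difference by 0.7 kcal/mol (median sizes); in eight pairs out of ten the difference changes by 1.3 kcal/mol at most; ranking is possible at B3LYP/def2-SVP for 192 pairs: at B3LYP-D3(BJ)/def2-SVP the ranking comes out the same in 170, opposite in 2, too close to call in 20; this pair was itself counted for the class.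

For a pair of the class that was not counted, the difference at B3LYP/def2-SVP is kept as the estimate at B3LYP-D3(BJ)/def2-SVP, with 1.3 kcal/mol either way covering eight cases out of ten; the ranking is kept in 170 of 192 ranked pairs; for a single reaction energy the median shift is 7.4 kcal/mol: at least twice a difference's 0.7 kcal/mol; whether either level is right in itself, these counts do not say.

Held against that rule, this pair's difference changes by 1.5 kcal/mol, outside the rule's 1.3 kcal/mol; the ranking that can be given at B3LYP/def2-SVP, with the methylcarbamoyl member lower, is too close to call at B3LYP-D3(BJ)/def2-SVP.

How often such an estimate holds was counted on some computed cases of the class; for further cases it may hold less often.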